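Look at the drawn structures, `C[C@@]1(CCCC1(C)C)c1c(O)c(OC[CH:2]=[CH2:4])[c:9]c(c1)C>>c12[c:9](c(C)cc([C@@]3(C(C)(CCC3)C)C)c2O)[C@@H:2](CO1)[CH2:4]`, and begin with what sits around the labelled atoms. C9 is the ring carbon that carries the radical centre. It has two ring neighbours: one bears the methyl group, the other the oxygen of the allyl group. The next ring carbon beyond that oxygen-bearing one holds the hydroxyl group. From the oxygen, the chain runs through a methylene group to C2, and C2 is double-bonded to the terminal carbon C4.

The drawing shows a five-membered ring closure by an aryl radical on an allyl group.

What has to change? One bond forms, C2-C9, and nothing breaks. C4-C2 becomes single, and in the product C4 carries the radical centre, as a methylene group attached to the new ring.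

So you have two questions. How far apart are C2 and C9 at the saddle point, and what does C4-C2 look like there? The saddle point shows a C2-C9 distance of 2.30 Å in the transition structure and a C4-C2 distance of 1.35 Å at the saddle point. Compare a C4-C2 distance of 1.32 Å at the reactant end of the path. The new bond itself comes out in the calculation as a C2-C9 distance of 1.52 Å at the path's product end, beside C4-C2 of length 1.48 Å at the product end.

Now for the energies, and a word on what they are: barriers count from the minimum on the reactant side, in gas-phase electronic energy. OrbMol v2 (a neural network potential) provided both geometries and energies.

How high is the barrier? The step needs a 3.1 kcal/mol barrier. And where does the step come out? Here you have a -33.3 kcal/mol reaction energy between the two end minima. The barrier belongs to one starting conformer. The potential approximates ωB97M-V in def2-TZVPD.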